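`Cc1cc[c:2]([CH3:8])[c:3](-[n:1]2[n:5]cc(C(=O)Nc3ccc4ccccc4n3)[c:7]2[CH3:9])[cH:4]1`

Two ring systems to keep apart in these notes: a benzene ring and a pyrazole ring, joined by a single bond from C3 of the benzene to N1 of the pyrazole.

`Cc1cc[c:2]([CH3:8])[c:3](-[n:1]2[n:5]cc(C(=O)Nc3ccc4ccccc4n3)[c:7]2[CH3:9])[cH:4]1`

The rest hangs off as follows: a further methyl group sits on the benzene carbon bonded to C4, and the pyrazole carbon bonded to C7 carries an amide whose nitrogen leads to a quinoline ring system. The moving part is N1-C3. What happens here is the passage of two joined aromatic rings through a common plane. Start and end are drawn alike, and every bond stays in place. Reading outward from the moving bond, each ring offers two flanking positions. Next to the axis, C2 bears a methyl group, C4 bears a hydrogen, C7 bears a methyl group and N5 is bare. Handy labels for later: H8 belongs to the C2 methyl group and H9 to the C7 methyl group. The neural network potential OrbMol v2 supplied the geometries and energies.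

Working blind from the drawing, the forecaster reasoned that methyls on both sides of the axis kept the rings from sitting anywhere near coplanar, yet pictured the start as short of perpendicular, with some conjugation through N1 surviving and the methyls settling unevenly against the opposite ring. The forecaster took the flat form under study as the easier of the two, as it avoided direct methyl-on-methyl contact. The main cost, in the forecaster's view, was the C7 methyl pushed into H4, while the C2 methyl meeting the N5 lone pair seemed milder, perhaps softened by a weak attraction between a methyl hydrogen and N5. The forecaster also counted on the pyrazole splaying its substituents outward, which eased the strain compared with a six-membered biaryl, and on the bond stretching and the rings bending a little at the top. Flattening was thought to win back some conjugation, including with the electron-poor amide-bearing pyrazole, and the distant amide and quinoline were dismissed as bystanders. All of that added up, for the forecaster, to a moderate barrier.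

Now the calculation, starting with geometry. At the transition state C7 faces C4 and N5 faces C2. At the saddle point the twist of one ring against the other comes to 1°; it is about 65° in the first minimum and about 65° in the second minimum. The guess of 68° for the twist at the start was about 3° too wide. The potential imitates ωB97M-V with def2-TZVPD. Two contacts deserve a margin note. Where C7 passes C4, H9···H4 closes to 1.98 Å in the transition structure. Where N5 passes C2, N5···H8 closes to 2.49 Å in the transition structure. Next come the moving bond itself and the angle at N1, the two spots to check for give. In the first minimum N1-C3 is 1.43 Å, at the saddle point 1.44 Å, in the second minimum 1.43 Å. In the first minimum the angle N5-N1-C3 is 120°, at the saddle point 118°, in the second minimum 120°. A second flat form, C7 beside C2, was left out. Time for the energies. Barriers count from the first minimum, as gas-phase electronic energy, unless noted. The path tops out at a saddle point 10.2 kcal/mol above the start in electronic energy. The path was traced from a single initial conformer. The guess for the barrier in electronic energy, 7.2 kcal/mol, turned out 3.0 kcal/mol too low. Adding thermal terms gives a free energy barrier of 12.9 kcal/mol at 298 K (low modes treated after Grimme). The last line of the notes is the far end of the path. The end lies at 0.0 kcal/mol in electronic energy against the start, which counts as level. In free energy at 298 K the end lies at -0.1 kcal/mol against the start.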